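`C/[N+:3]([CH2-:2])=[CH:9]/C.Br[C:5]#[CH:4]`

Five reacting atoms form the ring in which the bonds change at the transition state: C2, N3 and C9 from `C/[N+:3]([CH2-:2])=[CH:9]/C`, and C4 and C5 from `Br[C:5]#[CH:4]`. Reading the labels: C2 is the methylene end, C9 is the other end and carries a methyl group and a hydrogen, and N3 stands between them and carries its own methyl group. On the other molecule, C5 holds the bromine and C4 holds the hydrogen. So each end of the three-atom unit has two possible partners, and the two carbons of the triple bond can be matched to C2 and C9 in two ways. That is the fork, and I need to keep the two matchings apart by name.

The substituted carbon at unsubstituted carbon path joins the methyl-bearing C9 to the hydrogen-bearing C4: `C/[N+:3]([CH2-:2])=[CH:9]/C.Br[C:5]#[CH:4]>>C[N:3]1[CH2:2][C:5](Br)=[CH:4][C@H:9]1C`. Here C9-C4 forms and C2-C5 forms, and the ring of `C[C@@H:9]1[CH:4]=[C:5](Br)[CH2:2][N:3]1C` has the bromine on the carbon joined to C2. The substituted carbon at substituted carbon path swaps the matching: `C/[N+:3]([CH2-:2])=[CH:9]/C.Br[C:5]#[CH:4]>>C[N:3]1[CH2:2][CH:4]=[C:5](Br)[C@H:9]1C`. Here C9-C5 forms and C2-C4 forms, and the ring of `C[C@@H:9]1[C:5](Br)=[CH:4][CH2:2][N:3]1C` has the bromine on the carbon joined to C9. Both rings are five-membered as drawn, each with one carbon-carbon double bond remaining from the triple bond, and on both paths C9-N3 drops to a single bond.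

A note for the bond numbers: bond orders are Wiberg bond orders in the IAO basis, at B3LYP-D3(BJ)/def2-SVP.

What is open? How far has each new bond come at its saddle point? Within each pair, is one bond further on than the other? How high is each barrier? Does the place of the bromine separate the two paths at all?

Start with the matching of C9 to C4. The saddle point shows 2.70 Å for C9-C4 and 2.55 Å for C2-C5 at the transition state of the substituted carbon at unsubstituted carbon path. C9-C4 has covered 13% of the way to its product bond order, and C2-C5 has covered 16% of the way to its product bond order.

Now the other matching, C9 to C5. Its saddle point shows 2.53 Å for C9-C5 and 2.71 Å for C2-C4 at the transition state of the substituted carbon at substituted carbon path. C9-C5 has covered 16% of the way to its product bond order, and C2-C4 has covered 14% of the way to its product bond order.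

Next the barriers. Unless something else is named, an energy here is an electronic energy at ωB97M-V/def2-TZVP on geometries from B3LYP-D3(BJ)/def2-SVP in the gas phase and a barrier is counted from the separated molecules. For these two paths, the barrier in electronic energy above the separated molecules at ωB97M-V/def2-TZVP//B3LYP-D3(BJ)/def2-SVP in the gas phase on the substituted carbon at unsubstituted carbon path, -0.1 kcal/mol, and that on the substituted carbon at substituted carbon path, -0.4 kcal/mol, are about the same.

Now the gap between them: the barrier in electronic energy above the separated molecules at ωB97M-V/def2-TZVP//B3LYP-D3(BJ)/def2-SVP in the gas phase of the substituted carbon at substituted carbon path and that of the substituted carbon at unsubstituted carbon path lie 0.3 kcal/mol apart, which counts as about the same. For the fork as a whole, the substituted carbon at substituted carbon path and the substituted carbon at unsubstituted carbon path lie too close to name a winner.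

What sets the two saddle points apart, one question at a time? Which new bond is the shorter at each? Take the C9-C4 matching again: C2-C5 at the transition state of the substituted carbon at unsubstituted carbon path, 2.55 Å, is shorter than C9-C4, 2.70 Å. And in the swapped matching, C9-C5 at the transition state of the substituted carbon at substituted carbon path, 2.53 Å, is shorter than C2-C4, 2.71 Å.

And how far along are the paired bonds? C2-C5 and C9-C4 are about equally far along at the transition state of the substituted carbon at unsubstituted carbon path, and C9-C5 and C2-C4 are about equally far along at the transition state of the substituted carbon at substituted carbon path. Where do the saddle points stand on their paths? The transition state is early in both paths.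

Then the two product rings: what energy does each come out with? The reaction energy in electronic energy between the separate, relaxed molecules of the two sides at ωB97M-V/def2-TZVP//B3LYP-D3(BJ)/def2-SVP in the gas phase on the substituted carbon at unsubstituted carbon path, -92.8 kcal/mol, and that on the substituted carbon at substituted carbon path, -93.1 kcal/mol, are about the same.

A final look at the two barriers: the barrier in electronic energy above the separated molecules at B3LYP-D3(BJ)/def2-SVP in the gas phase on the substituted carbon at unsubstituted carbon path, -2.7 kcal/mol, and that on the substituted carbon at substituted carbon path, -3.0 kcal/mol, are about the same.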